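Question: how does `C[C@H]1CO[C@@H](C)C1` split off dihydrogen from the ring carbon next to oxygen, what does the transition state look like, and what does the step cost?

Answer: the labelled reaction is `C[C@@H]1C[C@H](C)[O:4][CH2:3]1>>C[C@@H]1C[C@H](C)[O+:4]=[C-:3]1.[H][H]`. C3 is a ring carbon bonded to the ring oxygen O4, to the ring carbon that bears a methyl group, and to the two hydrogens H3a and H3b. In this step C3-H3a breaks, C3-H3b breaks, and H3a-H3b forms. The products are `[H][H]` and `C[C@H]1[C-:3]=[O+:4][C@@H](C)C1`, in which C3 keeps only its two ring bonds and C3-O4 rises to a double bond, drawn with a positive oxygen and a negative carbon. The three reacting atoms make a ring of three at the transition state.

From the structures alone, the forecaster reasoned that the lone pair on O4 should stabilise the two-coordinate carbon, and that the reverse insertion into dihydrogen should have a small barrier of its own; the barrier was therefore expected to lie just above the cost of forming the products. For such a costly step the forecaster expected a product-like geometry, with the breaking bond from carbon to its hydrogen stretched well beyond its normal length and the new bond between the two hydrogens already largely made; the forecaster expected the new bond to be the further along of the two.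

What does the geometry at B3LYP-D3(BJ)/def2-SVP, gas phase, show? The saddle point has H3a-H3b at 0.98 Å and C3-H3a at 1.26 Å and C3-H3b at 1.88 Å at the transition state. On the new bond, the forecast of 0.92 Å for H3a-H3b came out 0.06 Å too short, which counts as a hit. On the breaking bond, the forecast of 1.50 Å for C3-H3a came out 0.24 Å too long. How far has each bond come? By bond order, H3a-H3b has come 39% of the way from its reactant to its product Wiberg bond order, and C3-H3a has come 41% of the way from its reactant to its product Wiberg bond order. On the comparison of these two, the blind forecast that H3a-H3b would be further along than C3-H3a at the transition state does not hold: at the transition state C3-H3a and H3a-H3b are about equally far along.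

What does the step cost? This level gives a barrier of 82.6 kcal/mol in electronic energy above the minimum at the reactant end of the path, and the step ends at a reaction energy of 71.4 kcal/mol in electronic energy. On the height, the forecast of 85.0 kcal/mol for the barrier in electronic energy came out 2.4 kcal/mol too high.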